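On seeing `Cc1sc(N)c(C(=O)c2ccc(Cl)cc2)c1CN1CCN([c:8]2ccc(C#N)[cH:7][cH:6]2)CC1.[CH3:4]>>Cc1sc(N)c(C(=O)c2ccc(Cl)cc2)c1CN1CCN([C:8]2=CC=C(C#N)[CH:7][C@H:6]2[CH3:4])CC1`, the forecaster thought that the new bond at C6 would be paid for partly by what the ring gives up. The drawing shows an attack of a small carbon radical on a ring carbon of a six-membered aromatic ring.

The drawn structures fix the setting. C6 is a ring carbon next to C8, and C8 bears a piperazine nitrogen. The cyano group stands on the ring carbon para to C8. In the product C6 holds C4 and a hydrogen, and the unpaired electron is drawn on C7. C6-C7 and C8-C6 drop to single bonds as drawn.

The forecaster expected an early transition state with a long forming bond. It reasoned that the nitrogen on C8 might give modest stabilization to the developing radical. The forecaster argued that the same nitrogen would also make the ring electron-rich, and that this would not help a slightly nucleophilic methyl radical. Attack next to the piperazine should carry a small cost. The cyano group should pull electron density from the ring and improve polar matching, but it should offer no direct delocalization of the spin. The forecaster concluded that these influences would largely cancel. It expected a barrier close to that for methyl adding to an unactivated arene. The barrier might lie slightly below that, thanks to the push-pull ring and the dispersion attraction of the large substrate. The forecaster inferred from the early transition state that C6-C4 would fall in the usual range for methyl additions to arenes.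

Behind both geometries and energies stands a neural network potential, OrbMol v2. The measure is gas-phase electronic energy, from the separate molecules.

The height of the step comes first. The addition of C4 to C6 has a barrier of 7.8 kcal/mol. The blind guess of 7.0 kcal/mol for the barrier lay 0.8 kcal/mol too low. The energy balance of the step comes to a reaction energy of -17.5 kcal/mol, between the separate, relaxed molecules of the two sides. The barrier rests on a single starting conformer.

The geometry begins with the ring around C6, which shows C6-C7 measuring 1.38 Å at the path's start and a C8-C6 distance of 1.41 Å at the reactant end of the path. The saddle point has a C6-C7 distance of 1.40 Å in the transition structure and a C8-C6 distance of 1.43 Å in the transition structure. The third picture holds a C6-C7 distance of 1.50 Å at the path's end and a C8-C6 distance of 1.51 Å in the path's last minimum, along with C6-C4 at 1.54 Å at the product end of the path.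

That leaves the bond to the methyl carbon at the transition state, where the optimised structure has C6-C4 of length 2.19 Å at the saddle point. The guess of 2.28 Å for C6-C4 ended up 0.09 Å too long. The potential was trained to match ωB97M-V in def2-TZVPD. To agree with DFT on steps of this kind, the energy of the separated reactants was raised by four tenths of a kcal/mol.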